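`C[CH2:1][CH2:2][NH:5][NH2:8]`

Five atoms, C1, C2, N5, N8 and H8, make up the ring of reacting atoms at the saddle point of the step `C[CH2:1][CH2:2][NH:5][NH2:8]>>[H]/[N:8]=[NH+:5]\[CH2-:2].C[CH3:1]`. A carbon-hydrogen bond forms, a carbon-carbon bond breaks, a hydrogen-nitrogen bond breaks and a nitrogen-nitrogen single bond becomes a double bond: this step and the other members of its class, steps that start from one molecule, taken from a public data set and computed anew, share this pattern of bonds. The sorting looks at the changing bonds and at which of them share an atom, at nothing beyond in the molecule; the members hold up to 10 non-hydrogen atoms. The reactant is propylhydrazine, an unbranched chain of three carbons on a nitrogen-nitrogen unit. A methyl group stands at the free end of the chain and is bonded to the methylene carbon C1. C1 is bonded to the methylene carbon C2, and C2 carries N5. N5 bears one hydrogen and is bonded to the terminal nitrogen N8, which bears two hydrogens, H8 among them. In this step C2-C1 breaks, N8-H8 breaks and C1-H8 forms, and the one molecule gives two. One product is ethane, made up of the methyl group, C1 and H8, with C1 now bearing three hydrogens. The other is an open chain of C2, N5 and N8, and what is new in it is the double bond N5-N8. N5 bears one hydrogen and a formal positive charge, C2 bears two hydrogens and a formal negative charge, and N8 bears one hydrogen, drawn on the same side of the double bond as C2. Both barriers count from the minimum at the reactant end of the path, at B3LYP-D3(BJ)/def2-SVP in the gas phase, with geometries and harmonic frequencies of that level; in this class one molecule passes through the saddle point. Zero-point energy is what a molecule's vibrations keep at absolute zero; a barrier takes in its change from starting point to saddle point. This step's barrier goes from 69.2 kcal/mol in electronic energy to 64.3 kcal/mol with zero-point energy: by -4.9 kcal/mol. 51 steps counted for the class: a median correction of -5.3 kcal/mol, four in five between -6.0 kcal/mol and -4.7 kcal/mol; this step's correction lies inside that range. To estimate a further step of this class, take 5.3 kcal/mol off its electronic barrier and expect to be within 0.7 kcal/mol, as for at least four in five counted steps. What the median correction gives here, 63.9 kcal/mol, misses the computed 64.3 kcal/mol by 0.4 kcal/mol: inside the margin. B3LYP-D3(BJ)/def2-SVP puts this step's electronic barrier too low: on the same geometries ωB97M-V/def2-TZVP gives 76.4 kcal/mol.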